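We start at the reactant end of the path, with the open chain on the board and the step as drawn beside it: `CO/[CH:5]=[CH:8]/COC/[CH:7]=[CH:1]/[CH:6]=[CH:4]/Cl>>CO[C@H:5]1[C@@H:8]2COC[C@@H:7]2[CH:1]=[CH:6][C@@H:4]1Cl`. As drawn, from left to right, this step is an intramolecular Diels-Alder reaction.

Let us read the chain from one end, label by label. A methoxy group stands on C5, and C5 carries a double bond to C8. C8 bears a methylene group, which is bonded to the ether oxygen, and a second methylene group joins that oxygen to C7. C7 carries a double bond to C1, C1 a single bond to C6, and C6 a double bond to C4, which bears the chlorine atom.

The product as drawn holds two rings that share a bond: a five-membered ring with the ether oxygen in it, and a six-membered ring of carbon atoms. Two new bonds stand there: C7-C8 forms and C4-C5 forms. The methoxy group and the chlorine atom end up on neighbouring ring carbons, C5 and C4. The drawn structures also have C7-C1 drop to a single bond, C6-C4 drop to a single bond and C8-C5 drop to a single bond, while C1-C6 rises to a double bond.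

For everything that comes now, the level is B3LYP-D3(BJ)/def2-SVP in the gas phase, the energies are given in electronic energy and a barrier is counted from the minimum at the reactant end of the path, unless something else is named. For the numbers on the bonds, the charges are IAO charges and the bond orders are of Wiberg's kind, in the IAO basis.

We put our eyes on the two atom pairs that have to join, C7 with C8 and C4 with C5: once 4% of the stretch of the path in which the bonds change lies behind, the electronic energy at B3LYP-D3(BJ)/def2-SVP in the gas phase has come to 12.7 kcal/mol above the minimum at the reactant end of the path; C7-C8 measures 2.58 Å (bond order 0.07), C4-C5 measures 2.69 Å (0.05).

Where on the path does the transition state lie? The transition state comes at 44% of the stretch of the path in which the bonds change.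

And how high does that saddle point stand? For it the calculation gives a barrier that comes to 24.5 kcal/mol above the minimum at the reactant end of the path, in electronic energy at B3LYP-D3(BJ)/def2-SVP in the gas phase. Beside it stands a barrier that comes to 29.7 kcal/mol above the minimum at the reactant end of the path, in electronic energy at ωB97M-V/def2-TZVP//B3LYP-D3(BJ)/def2-SVP in the gas phase.

How far have the two forming bonds come at the transition state? At the transition state the two forming bonds stand, on average, at 38% of their change in bond order; under 40% counts as early and over 60% as late, so it is early; the per cent of the stretch measures something else, the place on the way. The path has a single stage.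

Next we return to C7-C8 and C4-C5: once 51% of the stretch of the path in which the bonds change lies behind, the electronic energy at B3LYP-D3(BJ)/def2-SVP in the gas phase has come to 23.7 kcal/mol above the minimum at the reactant end of the path; C7-C8 measures 2.08 Å (bond order 0.52), C4-C5 measures 2.22 Å (0.43). At 51% of that stretch the path is not yet at its end: the energy there lies 56.5 kcal/mol above the minimum at the product end of the path. For the step as a whole, the calculation gives a reaction energy that comes to -32.8 kcal/mol between the minima at the two ends of the path, in electronic energy at B3LYP-D3(BJ)/def2-SVP in the gas phase.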